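`N[O:7][C:1](=O)C[CH2:6]O`

The ring in which the bonds change has four atoms at the saddle point, C1, O7, H6 and C6, and the step it belongs to is drawn as `N[O:7][C:1](=O)C[CH2:6]O>>O=[C:1]1C[CH:6]1O.N[OH:7]`. A carbon-carbon bond forms, a hydrogen-oxygen bond forms, a carbon-hydrogen bond breaks and a carbon-oxygen bond breaks: this pattern the step shares with the other members of its class, steps that start from one molecule, all from two public data sets, all recomputed at one level. The sorting looks at the changing bonds and at which of them share an atom, at nothing beyond in the molecule; the members hold up to 10 non-hydrogen atoms. The starting molecule is an open chain of three carbons. At one end stands C1, a carbonyl carbon with its double-bonded oxygen, joined to the middle methylene carbon on one side and to O7 on the other. O7 is bonded in turn to the nitrogen of an amino group. That end of the chain is an ester of hydroxylamine. At the other end stands C6, which carries a hydroxyl group, two hydrogens and the bond to the methylene carbon. H6 is one of those two hydrogens. In the reactant, C1 and C6 have the methylene carbon between them and share no bond. Four bonds change between the named atoms: C6-H6 and C1-O7 break, and C6-C1 and O7-H6 form. One molecule gives two. One product is `O=[C:1]1C[CH:6]1O`, a cyclopropanone: three carbons in a ring, with C1 as the ring carbonyl carbon and C6 bearing the hydroxyl group and one hydrogen. The other is `N[OH:7]`, hydroxylamine, in which O7 bears the former H6 and the amino group. B3LYP-D3(BJ)/def2-SVP for energies, geometries and harmonic frequencies alike, an ideal gas at 298.15 K and 1 atm; in this class one molecule passes through the saddle point, and barriers count from the minimum at the reactant end of the path. A Gibbs free energy of activation adds to the electronic barrier the changes in zero-point energy, thermal enthalpy and, times minus the temperature, entropy. This step's barrier: 98.5 kcal/mol in electronic energy, 94.0 kcal/mol in free energy; the correction is -4.5 kcal/mol. Among 34 steps of this class the correction runs from -6.7 kcal/mol to -3.3 kcal/mol in four cases of five, with -4.8 kcal/mol as its median; the step told here lies inside that range. On a further step of the class take 4.8 kcal/mol off the electronic barrier and keep a margin of 1.9 kcal/mol: that held in at least four of five counted steps. Tried on this step: 98.5 kcal/mol with 4.8 kcal/mol taken off comes to 93.7 kcal/mol; the calculation gives 94.0 kcal/mol: 0.3 kcal/mol off, inside the margin.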